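`[H]/[N:7]=[CH:1]/C(C)[CH:3](C)[OH:8]`

Student: How high is the barrier of this hydrogen shuffle, and what does the number depend on?

Tutor: Start with the ring of atoms in which the bonds change. At the saddle point the reacting atoms form a ring of six: C1, H3, C3, O8, H8 and N7. The reactant is `[H]/[N:7]=[CH:1]/C(C)[CH:3](C)[OH:8]`, an imine end at C1 and N7 and, two carbons along the chain, a carbinol carbon C3 that carries H3 and the hydroxyl oxygen O8 with its H8. The product is `CC([CH2:1][NH2:7])[C:3](C)=[O:8]`. Read the changes off the two drawings. C3-H3 breaks and C1-H3 forms, which moves one hydrogen from carbon to carbon. O8-H8 breaks and N7-H8 forms, which moves the other hydrogen from oxygen to nitrogen. C3-O8 rises to a double bond, and C1-N7 drops to a single bond. An alcohol and an imine go in; a ketone and an amine come out.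

Now to your question. The saddle point and the minima on both sides of it were optimised at B3LYP-D3(BJ)/def2-SVP, and every other level is a single point on those structures. A barrier is always a barrier at some level, and a convention comes before any number: energies are given in electronic energy at B3LYP-D3(BJ)/def2-SVP in the gas phase, unless something else is named, and a barrier is counted from the minimum at the reactant end of the path.

What does the dispersion term do to the climb? Here, at B3LYP-D3(BJ)/def2-SVP, in electronic energy, the D3(BJ) dispersion term moves the barrier, counted from the minimum at the reactant end of the path, by 0.3 kcal/mol, which counts as about the same. What does the other level do to it? For this saddle point, in electronic energy in the gas phase, the change from B3LYP-D3(BJ)/def2-SVP to ωB97M-V/def2-TZVP//B3LYP-D3(BJ)/def2-SVP raises the barrier, counted from the minimum at the reactant end of the path, by 4.0 kcal/mol.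

How high, then, is the barrier at each of the three levels? In the calculation, keeping the structures of the saddle point and of the minima on both sides as B3LYP-D3(BJ)/def2-SVP gave them, the barrier in electronic energy above the minimum at the reactant end of the path in the gas phase is 47.5 kcal/mol at B3LYP-D3(BJ)/def2-SVP, 47.8 kcal/mol at B3LYP/def2-SVP and 51.5 kcal/mol at ωB97M-V/def2-TZVP.

And how do the two ends of the path compare in energy? At the geometry's own level the calculation finds a reaction energy in electronic energy between the minima at the two ends of the path at B3LYP-D3(BJ)/def2-SVP in the gas phase that comes to -8.2 kcal/mol. Next to it stands a reaction energy in electronic energy between the minima at the two ends of the path at B3LYP/def2-SVP//B3LYP-D3(BJ)/def2-SVP in the gas phase that comes to -8.4 kcal/mol. The third level yields a reaction energy in electronic energy between the minima at the two ends of the path at ωB97M-V/def2-TZVP//B3LYP-D3(BJ)/def2-SVP in the gas phase that comes to -8.3 kcal/mol.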